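`COC(=O)[C:6]1=[CH:9][C@@H:1]2C[C@H](c3ccco3)[C@H:7]1[O:2][C:4]2=O`

A: C6 bears the ester group and is double-bonded to C9, and C9 is joined to C1. C7 sits next to C6 and carries the ring oxygen O2, while C1 carries the carbonyl carbon C4.

B: And the furyl group?

A: It stands on a ring carbon next to C7, with a methylene between that carbon and C1. The drawn molecule holds a six-membered carbon ring with a lactone bridge across it. The step as drawn is `COC(=O)[C:6]1=[CH:9][C@@H:1]2C[C@H](c3ccco3)[C@H:7]1[O:2][C:4]2=O>>COC(=O)[C:6]1=[CH:7][C@@H](c2ccco2)C[CH:1]=[CH:9]1.O=[C:4]=[O:2]`.

B: Which bonds change?

A: C1-C4 and C7-O2 break. C1-C9, C6-C7 and O2-C4 each rise to a double bond, and C9-C6 drops to a single bond.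

A: As drawn, from left to right, this step is a retro-Diels-Alder loss of carbon dioxide from the bicyclic adduct of a 2-pyrone and an alkene.

B: What would one expect from the structures alone?

A: The forecaster reasoned that both bonds would have to stretch in the transition state. It expected a single event with no intermediate. It reasoned that the ester group would help a little through conjugation with the new diene. It guessed a barrier in the usual range for this kind of loss, a bit below that of all-carbon analogs.

B: And the energy of the whole step?

A: The forecaster reasoned that a very stable small molecule and a conjugated diene should make the step clearly exothermic. It expected the bonds lost to temper this to a moderate value.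

B: How high is the barrier, then?

A: Energies are given in electronic energy at ωB97M-V/def2-TZVP//B3LYP-D3(BJ)/def2-SVP in the gas phase, unless something else is named, and a barrier is counted from the reactant at its lowest located minimum. The calculation gives a barrier of 40.2 kcal/mol in electronic energy above the reactant at its lowest located minimum at ωB97M-V/def2-TZVP//B3LYP-D3(BJ)/def2-SVP in the gas phase. The blind forecast of 30.0 kcal/mol for the barrier in electronic energy above the reactant at its lowest located minimum at ωB97M-V/def2-TZVP//B3LYP-D3(BJ)/def2-SVP in the gas phase was 10.2 kcal/mol too low.

B: What happens as the kind of energy changes?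

A: With zero-point energy included, the saddle point stands at a barrier of 37.4 kcal/mol in electronic energy with zero-point energy above the reactant at its lowest located minimum at ωB97M-V/def2-TZVP//B3LYP-D3(BJ)/def2-SVP in the gas phase. Enthalpy brings a barrier of 37.9 kcal/mol in enthalpy above the reactant at its lowest located minimum at ωB97M-V/def2-TZVP//B3LYP-D3(BJ)/def2-SVP in the gas phase. The harmonic free energy comes out as a barrier of 36.4 kcal/mol in free energy (harmonic, 1 atm) above the reactant at its lowest located minimum at ωB97M-V/def2-TZVP//B3LYP-D3(BJ)/def2-SVP in the gas phase, and the other standard state has a barrier of 36.4 kcal/mol in free energy (harmonic, 1 M) above the reactant at its lowest located minimum at ωB97M-V/def2-TZVP//B3LYP-D3(BJ)/def2-SVP in the gas phase.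

B: What do the low modes involve?

A: The treatment after Grimme gives each vibration an entropy between that of a harmonic oscillator and that of a free rotor, closer to the rotor the softer the vibration, while zero-point energy and enthalpy stay harmonic. It yields a barrier of 36.7 kcal/mol in free energy (low modes after Grimme, 1 atm) above the reactant at its lowest located minimum at ωB97M-V/def2-TZVP//B3LYP-D3(BJ)/def2-SVP in the gas phase. The other standard state then shows a barrier of 36.7 kcal/mol in free energy (low modes after Grimme, 1 M) above the reactant at its lowest located minimum at ωB97M-V/def2-TZVP//B3LYP-D3(BJ)/def2-SVP in the gas phase.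

B: And other levels on the same geometries?

A: Keeping the structures of the saddle point and of the minima on both sides as B3LYP-D3(BJ)/def2-SVP gave them, the barrier in electronic energy above the reactant at its lowest located minimum in the gas phase is 34.0 kcal/mol at B3LYP-D3(BJ)/def2-SVP, 42.4 kcal/mol at M06-2X/6-31G(d), 36.2 kcal/mol at PBE0-D3(BJ)/def2-TZVP, 41.1 kcal/mol at ωB97X-D/def2-SVP and 40.2 kcal/mol at ωB97M-V/def2-TZVP.

B: Level by level?

A: In the first case, set against B3LYP-D3(BJ)/def2-SVP, M06-2X/6-31G(d)//B3LYP-D3(BJ)/def2-SVP raises the barrier, counted from the reactant at its lowest located minimum, by 8.4 kcal/mol, both in electronic energy in the gas phase. In the second, set against B3LYP-D3(BJ)/def2-SVP, ωB97X-D/def2-SVP//B3LYP-D3(BJ)/def2-SVP raises the barrier, counted from the reactant at its lowest located minimum, by 7.1 kcal/mol, both in electronic energy in the gas phase. In the third, set against B3LYP-D3(BJ)/def2-SVP, PBE0-D3(BJ)/def2-TZVP//B3LYP-D3(BJ)/def2-SVP raises the barrier, counted from the reactant at its lowest located minimum, by 2.2 kcal/mol, both in electronic energy in the gas phase.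

B: Where does the step lead?

A: The path has a reaction energy in electronic energy between the minima at the two ends of the path at B3LYP-D3(BJ)/def2-SVP in the gas phase that comes to -6.1 kcal/mol. It also has a reaction energy in electronic energy between the minima at the two ends of the path at ωB97M-V/def2-TZVP//B3LYP-D3(BJ)/def2-SVP in the gas phase that comes to -3.3 kcal/mol. The products, once apart, give a reaction energy in electronic energy between the separate, relaxed molecules of the two sides at ωB97M-V/def2-TZVP//B3LYP-D3(BJ)/def2-SVP in the gas phase that comes to -0.6 kcal/mol. The blind forecast of -15.0 kcal/mol for the reaction energy in electronic energy between the separate, relaxed molecules of the two sides at ωB97M-V/def2-TZVP//B3LYP-D3(BJ)/def2-SVP in the gas phase was 14.4 kcal/mol too low.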